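`C[C:9]#[N+:6][S-:7].C[C:1](c1cccnc1)=[CH2:8]>>C[C:9]1=[N:6][S:7][C@:1](C)(c2cccnc2)[CH2:8]1`

`[CH:9]#[N+:6][S-:7].C[C:1](c1cccnc1)=[CH2:8]>>C[C@:1]1(c2cccnc2)[S:7][N:6]=[CH:9][CH2:8]1`

As drawn, from left to right, either reaction is a 1,3-dipolar cycloaddition of a nitrile sulfide to an alkene.

Both reactions share the same alkene, a pyridine ring that carries an isopropenyl group at the ring carbon meta to the ring nitrogen. Its double bond is C8-C1: C8 is a terminal methylene carbon, and C1 bears a methyl group and the pyridine ring. Both also share the reacting chain of the nitrile sulfide, C9, N6 and S7: C9 is triply bonded to N6, which carries a formal positive charge, and N6 is singly bonded to S7, which carries a formal negative charge. In the methyl member and the hydrogen member alike, C9-C8 forms between the two carbon ends, and S7-C1 forms between the sulfur and the substituted alkene carbon. In the same step, as drawn, C8-C1 drops to a single bond and C9-N6 drops to a double bond. The one group that differs stands on C9, an atom that gains a bond: the methyl member has a methyl group there, the hydrogen member a hydrogen atom. Each product is a five-membered ring that holds one sulfur, one nitrogen and three carbon atoms. Around that ring run S7, N6, C9, C8 and C1, with the double bond between C9 and N6; C1 keeps its methyl group and its pyridine ring, and C8 is a ring methylene.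

The two barriers have the same kind of zero: the separated molecules; each structure is the one optimised at B3LYP-D3(BJ)/def2-SVP, whatever the level of its energy; the barriers are given in electronic energy, in the gas phase; no lower barrier is named where the two lie within 1.0 kcal/mol.

At B3LYP-D3(BJ)/def2-SVP the barrier is 3.7 kcal/mol for the methyl member and 2.9 kcal/mol for the hydrogen member; the gap, 0.8 kcal/mol, is too close to call.

For the methyl member the barrier at B3LYP-D3(BJ)/def2-TZVP is 6.5 kcal/mol, for the hydrogen member it is 5.3 kcal/mol: the hydrogen member has the lower barrier, by 1.2 kcal/mol.

The barriers move by +2.8 kcal/mol for the methyl member and by +2.4 kcal/mol for the hydrogen member between B3LYP-D3(BJ)/def2-SVP and B3LYP-D3(BJ)/def2-TZVP; the gap, the hydrogen member's barrier less the methyl member's, goes from -0.8 kcal/mol to -1.2 kcal/mol: a move of 0.4 kcal/mol.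

Taking the counted pairs of the class together, 522 pairs of 364 reactions, by size, the median move is 2.7 kcal/mol for a barrier and 0.4 kcal/mol for a gap, and eight gaps of ten move by 0.8 kcal/mol or less; 284 of the pairs have a gap that is called at B3LYP-D3(BJ)/def2-SVP: at B3LYP-D3(BJ)/def2-TZVP the order is kept in 254 of these, turned round in none and too close to call in 30; this pair is one of those counted.

Where a further pair of the class comes in, what the gap is at B3LYP-D3(BJ)/def2-SVP serves as the estimate at B3LYP-D3(BJ)/def2-TZVP, and eight of ten stay within 0.8 kcal/mol of that; a single barrier is another matter: its median move, 2.7 kcal/mol, is at least twice the gap's, 0.4 kcal/mol; none of these numbers says how accurate either level is.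

The gap of this pair moves by 0.4 kcal/mol, which lies within the 0.8 kcal/mol that covers eight cases of ten; and an order that cannot be called at B3LYP-D3(BJ)/def2-SVP is called at B3LYP-D3(BJ)/def2-TZVP: the lower barrier is the hydrogen member's.

How often such an estimate holds was counted on some computed cases of the class; for further cases it may hold less often.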